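`C[c:6]1nc[cH:9][n:1][n:5]1.C[C:3]#[C:7]Br`

I look at the ring first. It has six atoms, three of them nitrogen. C6 bears a methyl group. C9 bears a hydrogen. N5 sits next to C6, N1 sits next to C9, and N1 and N5 are bonded to each other. Now the alkyne. C3 bears a methyl group and C7 bears bromine. I write the whole thing down: `C[c:6]1nc[cH:9][n:1][n:5]1.C[C:3]#[C:7]Br>>C[c:6]1nc[cH:9][c:3](C)[c:7]1Br.[N:1]#[N:5]`.

As drawn, from left to right, this step is a Diels-Alder reaction of a triazine or pyridazine with an alkyne in which dinitrogen leaves in the same kinetic step.

From the saddle point the path followed at this level leads down to the aromatic ring and N2 and passes the bicyclic adduct's geometry without stopping at a minimum.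

I fix the bookkeeping now. Two bonds form, C6-C7 and C9-C3. Two bonds break, C6-N5 and N1-C9. The pair N1 and N5 leaves as dinitrogen. C7 and C3 stay bonded to each other in the new ring, with the bromine and the methyl group still on them.

What should happen? The forecaster reasoned that C6-C7 and C9-C3 would have to form before the ring could shed N1 and N5. It reasoned that only the bicyclic arrangement would turn that pair into leaving dinitrogen. It expected C6-N5 and N1-C9 to lengthen only then. The forecaster inferred a path in two stages through one transition state. The forecaster pictured that transition state in the stage of the carbon-carbon bonds. It expected the forming bonds to be still long there and the ring nitrogen bonds intact, and it concluded that the transition state would be early. For the height, the forecaster expected the methyl group on the ring to make it a poorer acceptor. It judged the alkyne a stiff partner. It reasoned that the driving force would lower the barrier and leave the cost of distortion in place.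

Now I follow the path. Barriers are counted from the complex of the two partners; unless something else is named they are given in electronic energy, in the gas phase, at B3LYP-D3(BJ)/def2-SVP. Charges are IAO charges and bond orders are Wiberg bond orders in the IAO basis.

Where does the transition state lie? The transition state lies at 15% of the stretch of the path in which the bonds change. I look at C6-C7 and C9-C3 at that place, and I keep C6-N5 and N1-C9 in view. 15% into the stretch of the path in which the bonds change, the electronic energy at B3LYP-D3(BJ)/def2-SVP in the gas phase stands at 29.2 kcal/mol above the complex of the two partners; C6-C7 is 2.30 Å long (bond order 0.29), C9-C3 is 2.17 Å long (0.33), C6-N5 is 1.39 Å long (1.22), N1-C9 is 1.38 Å long (1.26).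

How high is the climb? The calculation gives a barrier in electronic energy above the complex of the two partners at ωB97M-V/def2-TZVP//B3LYP-D3(BJ)/def2-SVP in the gas phase that comes to 31.3 kcal/mol. The path itself has a barrier in electronic energy above the complex of the two partners at B3LYP-D3(BJ)/def2-SVP in the gas phase that comes to 29.2 kcal/mol. The blind forecast of 23.0 kcal/mol for the barrier in electronic energy above the complex of the two partners at B3LYP-D3(BJ)/def2-SVP in the gas phase lies 6.2 kcal/mol under the calculated value.

As for its position, the blind forecast that the transition state would be early holds: judged by how far the bond changes have come at the transition state, 19% on average (under 40% early, over 60% late), the transition state is early; the per cent of the stretch says where it lies on the way, which is another measure.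

Do the bonds change together or one after the other? The blind forecast that C9-C3 would change before N1-C9 along the path holds: along the path C9-C3 changes before N1-C9. I note the two places on the path: C9-C3 is half changed at 28% of the stretch of the path in which the bonds change, and N1-C9 is half changed at 69% of that stretch.

And the shape of the whole path? The blind forecast that the path would run in two stages holds: the path runs in two stages through a single transition state, with no minimum between them.

I go on to the middle of the stretch and watch C6-N5 and N1-C9 there. 50% into the stretch of the path in which the bonds change, the electronic energy at B3LYP-D3(BJ)/def2-SVP in the gas phase stands at 20.3 kcal/mol below the complex of the two partners; C6-C7 is 1.54 Å long (bond order 0.99), C9-C3 is 1.52 Å long (0.98), C6-N5 is 1.58 Å long (0.84), N1-C9 is 1.55 Å long (0.87).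

At 50% of that stretch the path is not yet at its end: the energy there lies 77.1 kcal/mol above the minimum at the product end of the path. The step has a reaction energy in electronic energy between the minima at the two ends of the path at B3LYP-D3(BJ)/def2-SVP in the gas phase that comes to -97.4 kcal/mol.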